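How high is the barrier of the step `O=[N+]([O-])c1ccc([C:6]([CH2:4][CH2:9][CH:2]=[CH2:3])=[CH2:7])cc1>>O=[N+]([O-])c1ccc([C:6](=[CH2:4])[CH2:7][CH2:3][CH:2]=[CH2:9])cc1`, and how far have the changing bonds come at its transition state?

The forecaster's first thought on seeing these structures was that the six atoms C2, C3, C4, C6, C7 and C9 would close a ring at the transition state. As drawn, from left to right, this step is a Cope rearrangement. The molecules on the two sides of this step are the same, though atoms have changed places: the step is degenerate.

Let us read the drawing slowly, atom by atom, as you could do yourself with a pencil. On the left, C2 and C3 carry one double bond, and C6 and C7 carry the other. C9 and C4 link these two units, and the para-nitrophenyl group stands on C6. Going across the arrow, C3-C7 forms and C9-C4 breaks. C2-C9 and C4-C6 each rise to a double bond, while C3-C2 and C6-C7 each drop to a single bond.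

Now follow the forecaster's thinking from that drawing. The forecaster reasoned that a group at C6 could bias neither bond, since it would act on C4 and C7 alike. Both partial bonds should therefore stay close to equal in length. The forecaster reasoned that the aryl ring would delocalise any diradical-like character at C6, and that the nitro group would strengthen this effect. It reasoned that this help would tighten the transition state and shorten both partial bonds. The barrier should then sit somewhat under that of the unsubstituted diene. The forecaster concluded that one length should serve for both partial bonds. It concluded that a step with the same molecule on both sides should have a central transition state.

Now we can turn to the calculation, and the natural place to begin is the saddle point itself. The optimised structure has a single imaginary frequency of 278i cm-1. Of the stretching of the two forming and breaking bonds in the imaginary mode, C3-C7 makes up 51%; of the stretching of the two forming and breaking bonds in the imaginary mode, C9-C4 makes up 49%.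

Let us take the two changing bonds one at a time, beginning with the bond that breaks. The path opens with C9-C4 at 1.54 Å at the reactant end of the path. In the optimised structure of the saddle point we find C9-C4 at 1.77 Å at the transition state. The forecast of 1.90 Å for C9-C4 is 0.13 Å longer than the calculated value and counts as a hit.

Now the other bond, read from its far end. The path closes with C3-C7 at 1.54 Å at the product end of the path. Coming back to the saddle point, the calculation has C3-C7 at 1.77 Å at the transition state. The forecast of 1.90 Å for C3-C7 is 0.13 Å longer than the calculated value and counts as a hit. C3-C7 at the transition state, 1.77 Å, and C9-C4, 1.77 Å, are about the same.

Next, how far has each bond come? We need a yardstick for that question. For this purpose, the charges are IAO charges and the bond orders are of Wiberg's kind, in the IAO basis, at B3LYP-D3(BJ)/def2-SVP. The two bonds in play carry a C3-C7 bond order of 0.70 at the transition state and a C9-C4 bond order of 0.70. What of their neighbours in the ring? One pair shows a C2-C9 bond order of 1.29 and a C3-C2 bond order of 1.29, and the other pair shows a C4-C6 bond order of 1.23 and a C6-C7 bond order of 1.23. C3-C7 has covered 71% of the way to its product bond order, and C9-C4 has covered 29% of the way to its product bond order. The two forming and breaking bonds have made 50% of their change in bond order on average. On the look of the saddle point, the blind forecast that the transition state would be central holds: this is a central transition state. At the transition state, C9-C4 is less advanced than C3-C7, and the same structure carries a synchronicity of 0.58 at the transition state. Along the path C3-C7 changes before C9-C4, and along the path the bonds change in one stage.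

You may also like to see the charges on the atoms that join. For one of them the calculation has C3 with a charge of -0.29 e at the reactant end of the path and C3 with a charge of -0.24 e at the transition state. For its partner it has C7 with a charge of -0.29 e at the reactant end of the path and C7 with a charge of -0.23 e at the transition state.

That leaves your first question, the height of the climb. For the energies, here the level is ωB97M-V/def2-TZVP//B3LYP-D3(BJ)/def2-SVP in the gas phase, energies are told in electronic energy and a barrier is measured from the minimum at the reactant end of the path, save where something else is named. Across the whole step the calculation has a 0.0 kcal/mol reaction energy in electronic energy between the minima at the two ends of the path at ωB97M-V/def2-TZVP//B3LYP-D3(BJ)/def2-SVP in the gas phase. Between those two ends stands a barrier that comes to 36.3 kcal/mol in electronic energy above the minimum at the reactant end of the path at ωB97M-V/def2-TZVP//B3LYP-D3(BJ)/def2-SVP in the gas phase. The blind forecast of 29.0 kcal/mol for the barrier in electronic energy above the minimum at the reactant end of the path at ωB97M-V/def2-TZVP//B3LYP-D3(BJ)/def2-SVP in the gas phase lies 7.3 kcal/mol under the calculated value.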